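In `F[C:7]([CH:4]=[CH2:5])=[CH2:6].CC(=O)OC[CH:2]=[O:3]>>CC(=O)OC[C@H:2]1[CH2:5][CH:4]=[C:7](F)[CH2:6][O:3]1`, fluorine sits on C7, next to the methylene end C6, and the acetoxymethyl group sits on the aldehyde carbon C2. C4 carries one hydrogen and links C7 to the other methylene end, C5.

As drawn, from left to right, this step is a hetero-Diels-Alder reaction of a diene with a heterodienophile.

Two bonds form: C5-C2 and C6-O3. C4-C7 rises to a double bond, while C2-O3, C5-C4 and C7-C6 each drop to a single bond. That closes a six-membered ring containing O3. The path followed here is the exo one.

From the structures alone, the forecaster reasoned that an aldehyde carbonyl would be a poorer partner than an alkene for a simple diene with no catalyst. It reasoned that the fluorine on C7 would give a modest electronic match. The forecaster thought the ester group would make the carbonyl slightly more electrophilic and help a little. For the overall energy, the forecaster reasoned that three pi bonds would become two sigma bonds and a new pi bond. It expected a clearly exothermic step that would give less than an all-carbon case because the strong carbonyl pi bond would be sacrificed. It thought the fluorine on the ring alkene would slightly stabilise the product.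

Unless something else is named, an energy here is an electronic energy at ωB97M-V/def2-TZVP on geometries from B3LYP-D3(BJ)/def2-SVP in the gas phase and a barrier is counted from the separated molecules. The calculation gives a barrier of 28.3 kcal/mol in electronic energy above the separated molecules at ωB97M-V/def2-TZVP//B3LYP-D3(BJ)/def2-SVP in the gas phase. On that climb, the blind forecast of 27.0 kcal/mol for the barrier in electronic energy above the separated molecules at ωB97M-V/def2-TZVP//B3LYP-D3(BJ)/def2-SVP in the gas phase lies 1.3 kcal/mol under the calculated value and counts as a hit.

The complex of the two partners is a second place to start the count. From there the computed path shows a barrier of 29.9 kcal/mol in electronic energy above the complex of the two partners at ωB97M-V/def2-TZVP//B3LYP-D3(BJ)/def2-SVP in the gas phase. The level that supplied the geometries has its own gap between the two zeros. Counted from the complex of the two partners the barrier in electronic energy at B3LYP-D3(BJ)/def2-SVP in the gas phase is 4.0 kcal/mol higher than counted from the separated molecules. The depth of the complex is no sharp number here: in a double-zeta basis close partners borrow each other's basis functions, and that lowers both the complex and the transition state by a few kcal/mol against the separated molecules.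

Now keep the geometries and change the level of theory. On the geometries optimised at B3LYP-D3(BJ)/def2-SVP, the saddle point's and those of the minima on both sides, the barrier in electronic energy above the separated molecules in the gas phase comes to 21.1 kcal/mol at B3LYP-D3(BJ)/def2-SVP, 28.1 kcal/mol at M06-2X/def2-TZVP, 24.8 kcal/mol at ωB97X-D/def2-SVP, 29.2 kcal/mol at ωB97X-D/def2-TZVP and 28.3 kcal/mol at ωB97M-V/def2-TZVP. How far does each other level move the barrier from the geometry's own level? Set against B3LYP-D3(BJ)/def2-SVP, M06-2X/def2-TZVP//B3LYP-D3(BJ)/def2-SVP raises the barrier, counted from the separated molecules, by 7.0 kcal/mol; both barriers are in electronic energy in the gas phase. Next, set against B3LYP-D3(BJ)/def2-SVP, ωB97X-D/def2-SVP//B3LYP-D3(BJ)/def2-SVP raises the barrier, counted from the separated molecules, by 3.7 kcal/mol; both barriers are in electronic energy in the gas phase. Last, set against B3LYP-D3(BJ)/def2-SVP, ωB97X-D/def2-TZVP//B3LYP-D3(BJ)/def2-SVP raises the barrier, counted from the separated molecules, by 8.1 kcal/mol; both barriers are in electronic energy in the gas phase.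

Where does the step lead? The path closes with a -25.0 kcal/mol reaction energy in electronic energy between the minima at the two ends of the path at ωB97M-V/def2-TZVP//B3LYP-D3(BJ)/def2-SVP in the gas phase. Beside it stands a -23.6 kcal/mol reaction energy in electronic energy between the minima at the two ends of the path at B3LYP-D3(BJ)/def2-SVP in the gas phase. The calculation also has a -26.6 kcal/mol reaction energy in electronic energy between the separate, relaxed molecules of the two sides at ωB97M-V/def2-TZVP//B3LYP-D3(BJ)/def2-SVP in the gas phase. The blind forecast of -20.0 kcal/mol for the reaction energy in electronic energy between the separate, relaxed molecules of the two sides at ωB97M-V/def2-TZVP//B3LYP-D3(BJ)/def2-SVP in the gas phase lies 6.6 kcal/mol over the calculated value.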